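`C[C@@:7]1([CH:2]=O)[CH:3]=[CH:1][CH:4]=[C:6]1C1CC1`

The molecule is built on a five-membered carbon ring with two double bonds. In the reactant, the saturated ring carbon C7 carries a methyl group and the formyl carbon C2, and its neighbour C6, a doubly bonded ring carbon, carries a cyclopropyl group. The step as drawn is `C[C@@:7]1([CH:2]=O)[CH:3]=[CH:1][CH:4]=[C:6]1C1CC1>>C[C:7]1=[CH:3][CH:1]=[CH:4][C@:6]1(C1CC1)[CH:2]=O`. As drawn, from left to right, this step is a [1,5]-sigmatropic shift of an acyl group around a cyclopentadiene ring. C2-C6 forms and C2-C7 breaks. Around the ring, C7-C3 rises to a double bond and C4-C1 rises to a double bond, while C6-C4 drops to a single bond and C1-C3 drops to a single bond. In the product, C6 is the saturated carbon, bearing the cyclopropyl group and the formyl carbon C2, and C7 is a doubly bonded ring carbon bearing the methyl group.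

The forecaster reasoned that the formyl carbon could accept electron density from the diene at the saddle point. It expected the formyl group to migrate much more easily than a simple alkyl group. A barrier below that of a methyl shift should follow. The cyclopropyl group should conjugate with the diene in the reactant and should lose that conjugation on the saturated carbon of the product. The forecaster expected a mildly uphill step.

Energies are given in electronic energy at ωB97M-V/def2-TZVP//B3LYP-D3(BJ)/def2-SVP in the gas phase, unless something else is named, and a barrier is counted from the reactant at its lowest located minimum. The calculation finds a barrier in electronic energy above the reactant at its lowest located minimum at ωB97M-V/def2-TZVP//B3LYP-D3(BJ)/def2-SVP in the gas phase that comes to 14.9 kcal/mol. As to the height of the climb, the blind forecast of 22.0 kcal/mol for the barrier in electronic energy above the reactant at its lowest located minimum at ωB97M-V/def2-TZVP//B3LYP-D3(BJ)/def2-SVP in the gas phase was 7.1 kcal/mol too high.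

With zero-point energy included, the same saddle point presents a barrier in electronic energy with zero-point energy above the reactant at its lowest located minimum at ωB97M-V/def2-TZVP//B3LYP-D3(BJ)/def2-SVP in the gas phase that comes to 14.0 kcal/mol. The enthalpy of activation is the enthalpy of the saddle point minus that of the reactant. For enthalpy, the step has a barrier in enthalpy above the reactant at its lowest located minimum at ωB97M-V/def2-TZVP//B3LYP-D3(BJ)/def2-SVP in the gas phase that comes to 13.6 kcal/mol. Going from electronic energy to enthalpy at B3LYP-D3(BJ)/def2-SVP in the gas phase lowers the barrier, counted from the reactant at its lowest located minimum, by 1.3 kcal/mol. In free energy with harmonic modes, the step shows a barrier in free energy (harmonic, 1 atm) above the reactant at its lowest located minimum at ωB97M-V/def2-TZVP//B3LYP-D3(BJ)/def2-SVP in the gas phase that comes to 14.7 kcal/mol. Treating the low modes after Grimme leads to a barrier in free energy (low modes after Grimme, 1 atm) above the reactant at its lowest located minimum at ωB97M-V/def2-TZVP//B3LYP-D3(BJ)/def2-SVP in the gas phase that comes to 14.4 kcal/mol. For the molar standard state, the same treatment gives a barrier in free energy (low modes after Grimme, 1 M) above the reactant at its lowest located minimum at ωB97M-V/def2-TZVP//B3LYP-D3(BJ)/def2-SVP in the gas phase that comes to 14.4 kcal/mol.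

The next question is the level of theory. Keeping the structures of the saddle point and of the minima on both sides as B3LYP-D3(BJ)/def2-SVP gave them, the barrier in electronic energy above the reactant at its lowest located minimum in the gas phase is 14.2 kcal/mol at B3LYP-D3(BJ)/def2-SVP, 13.8 kcal/mol at M06-2X/6-311+G(d,p), 15.0 kcal/mol at ωB97X-D/def2-SVP, 15.0 kcal/mol at ωB97X-D/def2-TZVP and 14.9 kcal/mol at ωB97M-V/def2-TZVP.

Continuum solvent models come last. Going from the gas phase to the SMD (solvation model based on density) continuum model of toluene at B3LYP-D3(BJ)/def2-SVP, in electronic energy, moves the barrier, counted from the reactant at its lowest located minimum, by 0.6 kcal/mol, which counts as about the same. Turning to acetonitrile, going from the gas phase to the SMD (solvation model based on density) continuum model of acetonitrile at B3LYP-D3(BJ)/def2-SVP, in electronic energy, raises the barrier, counted from the reactant at its lowest located minimum, by 1.1 kcal/mol.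

The step ends with a 0.9 kcal/mol reaction energy in electronic energy between the minima at the two ends of the path at ωB97M-V/def2-TZVP//B3LYP-D3(BJ)/def2-SVP in the gas phase. The two sides show a 1.0 kcal/mol reaction energy in electronic energy between the separate, relaxed molecules of the two sides at ωB97M-V/def2-TZVP//B3LYP-D3(BJ)/def2-SVP in the gas phase. The blind forecast of 1.5 kcal/mol for the reaction energy in electronic energy between the separate, relaxed molecules of the two sides at ωB97M-V/def2-TZVP//B3LYP-D3(BJ)/def2-SVP in the gas phase was 0.5 kcal/mol too high, which counts as a hit.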